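Which bonds change in the step `C[N+:6](C)([CH2:9][CH3:7])[CH-:8]C1CC1>>[CH2:7]=[CH2:9].C[N:6](C)[CH2:8]C1CC1`, and what does its barrier come to in two kinds of calculation? H7-C8 has to form, and H7-C7 and C9-N6 have to break. The step drawn here, read from left to right, is an alpha',beta elimination of a free ammonium ylide over five centres, the ylide carbon taking the beta hydrogen, giving an alkene and a tertiary amine. The reactant `[CH3:7][CH2:9][N+:6](C)(C)[CH-:8]C1CC1` carries a formal positive charge on N6 and a formal negative charge on the neighbouring C8. N6 holds two methyl groups, C8 and an ethyl group, whose C9 is bound to nitrogen and whose terminal C7 bears H7. Besides N6, C8 holds one hydrogen and a three-membered carbon ring. C7-C9 rises to a double bond in the ethene `[CH2:7]=[CH2:9]`. The other product, `C[N:6](C)[CH2:8]C1CC1`, is a neutral tertiary amine: N6 is uncharged with three carbon substituents, and C8 is a methylene carbon bearing the former H7. Counted from the reactant at its lowest located minimum: electronic energies, gas phase, geometries from B3LYP-D3(BJ)/def2-SVP throughout. This step's barrier reads 5.8 kcal/mol at B3LYP-D3(BJ)/def2-SVP and 14.5 kcal/mol at ωB97M-V/def2-TZVP, a move by +8.7 kcal/mol. Computed alike, 35 steps of its class show a median move of +9.1 kcal/mol; eight of ten are found in the span from +6.4 kcal/mol to +10.0 kcal/mol: this step lies inside that span. For a next step of this class computed alike, add the class's median to its barrier at B3LYP-D3(BJ)/def2-SVP and allow 2.7 kcal/mol either way for the barrier at ωB97M-V/def2-TZVP: eight of ten or more of the steps counted came within the allowance. Before anything is added, this step's two barriers stand 8.7 kcal/mol apart; the sum comes to 14.9 kcal/mol with the median, 0.4 kcal/mol away: within the allowance. This step is itself among the 35 steps counted.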